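`C[S@:2](=[O:4])[S:3][CH2:6]c1ccc(Cl)cc1`

On S2 of the starting molecule sit a methyl group and the oxygen O4, drawn doubly bonded, and S2 is drawn with a defined configuration; S3 links S2 to C6, a methylene carbon that bears H6, a second hydrogen and a benzene ring with chlorine para to C6: `C[S@:2](=[O:4])[S:3][CH2:6]c1ccc(Cl)cc1>>C[S:2][OH:4].Clc1ccc([CH:6]=[S:3])cc1`.

The step drawn here, read from left to right, is a syn elimination of a thiosulfinate over five centres, giving a thiocarbonyl compound and a sulfenic acid.

H6 leaves C6 and passes to O4: the H6-C6 bond breaks and the H6-O4 bond forms. The S2-S3 bond breaks as well, and this parts the starting molecule into two products. The S2-O4 bond drops to a single bond, and the C6-S3 bond rises to a double bond. At the saddle point the reacting atoms H6, O4, S2, S3 and C6 form a ring of five atoms. In the sulfenic acid, S2 has two neighbours, the methyl carbon and O4, and carries no drawn configuration; O4 is now the hydroxyl oxygen. In the thiocarbonyl compound, S3 is the terminal atom on C6.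

Nothing was optimised in a solvent model: the gas-phase geometries are kept, and the energy in such a model is computed on them as they are; every barrier here is an electronic energy at B3LYP-D3(BJ)/def2-SVP; each barrier stands above the reactant at its lowest located minimum. From a conductor-like polarizable continuum model of acetonitrile to the SMD (solvation model based on density) continuum model of acetonitrile this step's barrier goes from 15.3 kcal/mol to 14.7 kcal/mol; that makes a shift of -0.6 kcal/mol. Across the 89 steps counted in this class, eight of ten shifts lie from -0.7 kcal/mol to -0.3 kcal/mol, around a median of -0.5 kcal/mol; this step is one of the counted; it lies within that span. Where a further step of this class comes in, take 0.5 kcal/mol off its barrier in the conductor-like model of acetonitrile to estimate the one in the SMD model of acetonitrile, the margin being 0.2 kcal/mol (so far does the span reach from its median); the margin tells how well the one model's barrier can stand in for the other's, nothing on either model's accuracy. With this step's own numbers the rule reads 15.3 kcal/mol less 0.5 kcal/mol, or 14.8 kcal/mol, while the SMD model of acetonitrile gives 14.7 kcal/mol, a distance of 0.1 kcal/mol, inside the margin; the barrier in the conductor-like model of acetonitrile, left as it is, lies 0.6 kcal/mol from the value computed in the SMD model of acetonitrile. The def2-SVP basis is too small for the bonds of oxidised sulfur. On the same geometries the more reliable ωB97M-V/def2-TZVP puts this step's gas-phase barrier 10.9 kcal/mol higher than B3LYP-D3(BJ)/def2-SVP does.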